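`O=C[c:11]1[cH:1][cH:7][cH:10][c:3]([O:2][CH2:4][CH:6]=[CH2:5])[cH:12]1`

Notes on the allyl ether, for later. Start with the ring as drawn: C3 carries O2, and O2 carries the allyl chain, which runs C4, then C6, then the terminal C5, with the double bond between C6 and C5. C11 carries the formyl group, meta to the oxygen. C12 is the ring carbon between these two substituted positions, bonded to C3 and C11, and it carries a hydrogen. C10 is the other ring carbon beside C3, and C1 and C7 complete the six-membered ring.

The step as drawn: `O=C[c:11]1[cH:1][cH:7][cH:10][c:3]([O:2][CH2:4][CH:6]=[CH2:5])[cH:12]1>>O=C[C:11]1=[CH:1][CH:7]=[CH:10][C:3](=[O:2])[C@H:12]1[CH2:5][CH:6]=[CH2:4]`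

Reading across the arrow, this is a Claisen rearrangement, and it uses C12. The allyl chain leaves O2 and appears on C12, attached through its other end. C12-C5 is the new bond, and O2-C4 breaks. The chain is inverted: C4, the carbon that held the oxygen, ends as the terminal methylene, and C5 ends as the methylene on the ring. C4-C6 rises to a double bond, and C6-C5 drops to a single bond. C3-O2 rises to a double bond, so the oxygen is now a ketone oxygen. C12-C3 drops to a single bond, and C11-C12 drops to a single bond, so C12 is a tetrahedral stereocentre holding its hydrogen and the allyl chain. C1-C11 rises to a double bond and C10-C7 rises to a double bond, so the product is a cyclohexadienone with the formyl group on an alkene carbon, C11. No hydrogen moves in this step. The transition state is a chair: at the saddle point C12, C3, O2, C4, C6 and C5 form a ring of six atoms, and C11-C12, C1-C11 and C10-C7 lie outside it.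

No structure was relaxed in a solvent: each number there rests on single points at the gas-phase geometries and is set against the gas phase; energies are electronic, at B3LYP-D3(BJ)/def2-SVP, the barrier counted from the minimum at the reactant end of the path; 0.5 kcal/mol or less counts as about the same. The calculation finds a barrier of 31.8 kcal/mol in the gas phase. In the conductor-like model acetonitrile lowers the barrier by 1.1 kcal/mol and toluene lowers it by 0.6 kcal/mol. In SMD acetonitrile lowers the barrier by 0.6 kcal/mol and toluene lowers it by 0.2 kcal/mol: the second counts as about the same as in the gas phase. For each solvent the two continuum models, the conductor-like one and SMD, give barriers within 0.5 kcal/mol of each other. By charge is meant the IAO charge. As drawn, the labelled atoms are the ring carbons C1, C3, C7, C10, C11 and C12, the ether oxygen O2 and the allyl carbons C4, C5 and C6; at them C12-C5 forms, O2-C4 breaks, and C3-O2, C4-C6, C12-C3, C6-C5, C11-C12, C10-C7 and C1-C11 change order. Signs aside, the labelled atoms bear 0.16 e more charge at the transition state than at the reactant end of the path. Take the 2,962 steps computed alike whose labelled atoms bear over 0.10 e more charge, signs aside, at the transition state: in every 100 of them acetonitrile in the conductor-like model lowers the barrier in 71, leaves it about the same in 20 and raises it in 9; this step is among the 71 with the lower barrier; in SMD acetonitrile lowers this step's barrier.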